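`C[Si:2](C)(C)[C:1](C1CCC1)=[O:3]`

Groups on the reacting atoms, straight off the drawing: a trimethylsilyl group and a cyclobutyl ring both sit on the carbonyl carbon C1, in `C[Si:2](C)(C)[C:1](C1CCC1)=[O:3]>>C[Si:2](C)(C)[O:3][C:1]C1CCC1`. The step drawn here, read from left to right, is a 1,2-shift of silicon from carbon to oxygen in an acylsilane.

Taking the reactant atom by atom. C1 has three neighbours: O3 through a double bond, Si2 through a single bond, and one ring carbon through a single bond. Si2 has four neighbours, namely C1 and the three methyl groups. O3 is terminal, with C1 as its one neighbour. The ring is a four-membered carbocycle. Its carbon attached to C1 carries one hydrogen, and the other three ring atoms are methylene groups. None of the ring atoms carries a label, and none of the ring's bonds appears among the changes. The three methyl groups also stay where they are, on silicon.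

So the changes all lie among C1, Si2 and O3. Si2-C1 breaks. Si2-O3 forms. C1-O3 drops to a single bond.

New in the product is the silicon-oxygen link: O3 now bears C1 and Si2, and Si2 bears O3 and the three methyl groups. C1 now bears two groups, O3 and the ring carbon, and is drawn with no hydrogen and no third substituent, which makes it a carbene carbon carrying a trimethylsilyloxy group and the cyclobutyl ring. Both sides are neutral as drawn and contain the same atoms, so the product is an isomer of the reactant.

On geometries from B3LYP-D3(BJ)/def2-SVP throughout: electronic energies in the gas phase, with barriers from the reactant at its lowest located minimum. 35.6 kcal/mol at B3LYP/def2-SVP, 37.2 kcal/mol at B3LYP-D3(BJ)/def2-SVP: this step's barrier moves by +1.6 kcal/mol between the two. Its class, 41 steps computed alike, has a median of +1.4 kcal/mol for that change, with eight of ten from +0.5 kcal/mol to +2.1 kcal/mol: this step lies inside that span. In eight of ten or more of these steps the class's median, added to the barrier at B3LYP/def2-SVP, gave the barrier at B3LYP-D3(BJ)/def2-SVP to within 0.9 kcal/mol: on a next step of the class computed alike allow for that much. For this step the sum is 37.0 kcal/mol and the barrier at B3LYP-D3(BJ)/def2-SVP 37.2 kcal/mol: 0.2 kcal/mol apart, within the allowance; with nothing added the two barriers lie 1.6 kcal/mol apart; this step is one of the 41 steps counted.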